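`C[S:7]c1ccccc1F.C1CC1[C:3](=[O:1])[O:2][OH:9]`

Make S7-O9 and H9-O1, break O9-H9 and O9-O2: those are the bonds to keep straight in `C[S:7]c1ccccc1F.C1CC1[C:3](=[O:1])[O:2][OH:9]>>C[S@@:7](c1ccccc1F)=[O:9].C1CC1[C:3]([OH:1])=[O:2]`. As drawn, from left to right, this step is an oxidation of a sulfide or thiophene at sulfur by a peracid.

Left-hand molecule, the sulfide: S7 carries two carbon groups, a methyl group and a benzene ring. That six-membered ring has one substituent besides S7, a fluorine on the ring carbon right beside the one bonded to S7. S7 starts with no bond to oxygen.

Right-hand molecule, the peracid: it is built on a cyclopropane ring, three carbons, and one of those carbons holds C3. C3 has a double bond to O1 and a single bond to O2. O2 is bonded to O9, and O9 is the end of the chain, holding H9. Neither the benzene ring nor the cyclopropane ring has a bond that changes in this step.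

Tracking the atoms: O9 is the atom that passes from the peracid to the sulfide. H9 passes from O9 to O1, and both of those oxygens start in the peracid. At C3, O2-C3 rises to a double bond and C3-O1 drops to a single bond.

New in the products: a sulfoxide, with O9 on S7 alongside the methyl group and the fluorinated ring, drawn with a defined configuration at S7, and a carboxylic acid on the cyclopropane ring, whose hydroxyl group is O1 with the former H9.

Both barriers are electronic energies in the gas phase, counted from the separated molecules, on geometries from B3LYP-D3(BJ)/def2-SVP. At B3LYP/def2-SVP this step's barrier is 9.6 kcal/mol, at B3LYP-D3(BJ)/def2-SVP 4.8 kcal/mol: a move by -4.8 kcal/mol. That move has a median of -3.8 kcal/mol in its class (56 steps computed alike) and runs from -5.6 kcal/mol to -3.2 kcal/mol in eight of ten: this step lies inside that span. The barrier at B3LYP/def2-SVP with the class's median added came within 1.8 kcal/mol of the barrier at B3LYP-D3(BJ)/def2-SVP in eight of ten or more of these steps: allow for as much on a next step of the class. This step's own sum, 5.8 kcal/mol, misses its barrier at B3LYP-D3(BJ)/def2-SVP by 1.0 kcal/mol: within the allowance.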